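`COC(=O)[C:2]1=[C:1](C)[CH2:8][S@:3](=O)[O:7][CH2:9]1>>COC(=O)[C:2]([C:1](C)=[CH2:8])=[CH2:9].O=[S:3]=[O:7]`

`C[C:1]1=[C:2](c2ccco2)[CH2:9][O:7][S@@:3](=O)[CH2:8]1>>C[C:1]([C:2](c1ccco1)=[CH2:9])=[CH2:8].O=[S:3]=[O:7]`

The two reactions shown share their class: either one, taken from left to right as drawn, is a retro-hetero-Diels-Alder loss of sulfur dioxide from a sultine to a diene.

The single change between the two structures is the group on C2: a methoxycarbonyl group in the methoxycarbonyl member, a 2-furyl group in the 2-furyl member. The left-hand side of each reaction holds one molecule, a six-membered ring of C1, C2, C9, O7, S3 and C8, with a double bond between C1 and C2 and a further oxygen on S3 outside the ring. The right-hand side holds two molecules: an open-chain diene with the carbon sequence C8, C1, C2, C9, and sulfur dioxide, which contains S3 and O7. The bond changes are the same in both members. Two bonds break, C8-S3 and C9-O7, and the ring is gone. C8-C1, C2-C9 and O7-S3 are single bonds on the left-hand side and double bonds on the right-hand side, while C1-C2 is double on the left-hand side and single on the right-hand side. The changed group stands on C2 on both sides, directly on an atom whose bonds change: C2 is an end of both C1-C2 and C2-C9. It is also next to C9, whose bond to O7 breaks. In the diene, C2 is an inner carbon, and C8 and C9 are the methylene ends.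

The four reaction energies are electronic energies, computed for the gas phase; at neither level is a structure relaxed again: reactants and products stand as optimised at B3LYP-D3(BJ)/def2-SVP; both reaction energies are defined alike: the difference between the separate, relaxed molecules of the two sides, with the left-hand side subtracted; lower means further towards the negative; at 1.0 kcal/mol or less apart, two reaction energies are too close to call.

For the reaction energy at B3LYP-D3(BJ)/def2-SVP the calculation returns 16.9 kcal/mol for the methoxycarbonyl member and 18.0 kcal/mol for the 2-furyl member: a difference of 1.1 kcal/mol, and the methoxycarbonyl member lies lower.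

At ωB97M-V/def2-TZVP the reaction energy of the methoxycarbonyl member is 10.6 kcal/mol and that of the 2-furyl member 10.7 kcal/mol: too close to call, the difference being 0.1 kcal/mol.

The 2-furyl member's reaction energy less the methoxycarbonyl member's equals the energy of an exchange on paper, in which the 2-furyl member's reaction runs forwards and the methoxycarbonyl member's backwards.

The step from B3LYP-D3(BJ)/def2-SVP to ωB97M-V/def2-TZVP changes the reaction energy of the methoxycarbonyl member by -6.3 kcal/mol and that of the 2-furyl member by -7.3 kcal/mol; with its sign, the difference is +1.1 kcal/mol before and +0.1 kcal/mol after the change, 1.0 kcal/mol apart.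

Within the class (306 counted pairs from 266 reactions), 0.4 kcal/mol is the median size of a difference's change, 5.8 kcal/mol that of a reaction energy's shift; in eight pairs out of ten the change is 1.4 kcal/mol or less; ranking is possible at B3LYP-D3(BJ)/def2-SVP for 159 pairs: at ωB97M-V/def2-TZVP the ranking comes out the same in 123, opposite in none, too close to call in 36; this pair was itself counted for the class.

Looking ahead to the next pair of this class, take the difference at ωB97M-V/def2-TZVP to be its value at B3LYP-D3(BJ)/def2-SVP: within 1.4 kcal/mol of that value eight times out of ten; the ranking is kept in 123 of 159 ranked pairs; a difference changes by 0.4 kcal/mol in the median, a reaction energy on its own shifts by 5.8 kcal/mol: at least twice as much; the counts compare one setting with the other and give no verdict on either level.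

This pair's own difference changes by 1.0 kcal/mol between the two settings, within the rule's 1.4 kcal/mol; and a ranking is possible at B3LYP-D3(BJ)/def2-SVP (the methoxycarbonyl member lower) but not at ωB97M-V/def2-TZVP.

How often such an estimate holds was counted on some computed cases of the class; for further cases it may hold less often.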